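Notes to self on the formyl shift in `[H]/[N:9]=[C:6]([CH:8]=O)/[CH:7]=[CH:3]\N`, which ends as `N[CH:3]([CH:8]=O)[CH:7]=[C:6]=[NH:9]`.

Reading the drawing. C6 is the imine carbon: it is double-bonded to N9, which carries a hydrogen, and it also bears the aldehyde carbon C8 and the vinyl carbon C7. C7 is double-bonded to C3, and C3 carries the amino group. In the product the aldehyde carbon sits on C3, which is now saturated and keeps its amino group. The bond C8-C3 forms and the bond C6-C8 breaks. C7-C3 drops to a single bond, C6-C7 rises to a double bond, and C6 ends up with double bonds to both C7 and N9. At the transition state C3, C7, C6 and C8 make a four-membered ring, with N9 outside it.

What would one expect from the structures alone? The forecaster reasoned that one migrating atom is shared by the forming and the breaking bond, so the shift should go through in a single concerted passage. It reasoned that the amino group should make C3 the nucleophilic end (a mistake, since in this enamine that end is C7) and that the aldehyde carbon should be the electrophilic partner, so the new contact was expected to be set up ahead of the cleavage. On that premise, the forecaster thought this push-pull help would ease a four-centre shift that should still be costly. The forecaster judged the product to be the poorer structure, so the transition state was expected to lie late on the path.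

Now along the path. Conventions before anything else: barriers are counted from the minimum at the reactant end of the path; unless something else is named they are given in electronic energy, in the gas phase, at B3LYP-D3(BJ)/def2-SVP. Also, the charges are IAO charges and the bond orders are of Wiberg's kind, in the IAO basis.

The thing to watch is C8 and its two contacts, one to C3 and one to C6. Midway through, the aldehyde carbon stands as follows: 50% into the stretch of the path in which the bonds change, the electronic energy at B3LYP-D3(BJ)/def2-SVP in the gas phase stands at 64.9 kcal/mol above the minimum at the reactant end of the path; C8-C3 is 2.31 Å long (bond order 0.14), C6-C8 is 1.90 Å long (0.62).

Next question: where does the top of the profile lie? In the calculation, the transition state comes at 65% of the stretch of the path in which the bonds change. There C8 sits between its two partners, and 65% into the stretch of the path in which the bonds change, the electronic energy at B3LYP-D3(BJ)/def2-SVP in the gas phase stands at 76.6 kcal/mol above the minimum at the reactant end of the path; C8-C3 is 2.09 Å long (bond order 0.34), C6-C8 is 2.10 Å long (0.35). On where the saddle point sits: the blind forecast that the transition state would be late does not hold: judged by how far the bond changes have come, the transition state is central.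

For the height, the path's own level gives a 76.6 kcal/mol barrier in electronic energy above the minimum at the reactant end of the path at B3LYP-D3(BJ)/def2-SVP in the gas phase. A single-point check on the same geometry comes out as a 75.5 kcal/mol barrier in electronic energy above the minimum at the reactant end of the path at ωB97M-V/def2-TZVP//B3LYP-D3(BJ)/def2-SVP in the gas phase. As for the number itself, the blind forecast of 38.0 kcal/mol for the barrier in electronic energy above the minimum at the reactant end of the path at B3LYP-D3(BJ)/def2-SVP in the gas phase lies 38.6 kcal/mol under the calculated value.

How do the two contacts of C8 compare in progress? The calculation finds that C6-C8 is half changed at 56% of the stretch of the path in which the bonds change, while C8-C3 is half changed at 71% of that stretch. Turning to the sequence: the blind forecast that C8-C3 would change before C6-C8 along the path has the numbers leaning against it: they put C6-C8 ahead, though not by enough on every measure for a firm call.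

The forecast that the path would run in one stage holds: the path runs in one stage.

Finally, look at the product end of the stretch, where C8 should be checked once again against C3 and C6. 99% into the stretch of the path in which the bonds change, the electronic energy at B3LYP-D3(BJ)/def2-SVP in the gas phase stands at 39.5 kcal/mol above the minimum at the reactant end of the path; C8-C3 is 1.62 Å long (bond order 0.86), C6-C8 is 2.52 Å long (0.05).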